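In the ketene `C=C[CH:4]=[C:6]=O`, C6 stands between the oxygen and C4, with a double bond to each, and C4 bears one hydrogen and a vinyl group. The second reactant, `C1CO[CH:1]=[CH:3]C1`, is a six-membered ring with one oxygen atom and a double bond between C1 and C3: C1 bears the ring oxygen, and C3 bears a methylene group of the ring. The product is `C=C[C@@H:4]1[C:6](=O)[C@H:3]2CCCO[C@@H:1]12`. The step drawn here, read from left to right, is a [2+2] cycloaddition of a ketene with an alkene to a cyclobutanone. Two bonds are new on the product side: C4-C1 joins the vinyl-bearing carbon to the oxygen-bearing carbon, and C6-C3 joins the ketene carbon that holds the oxygen to the other alkene carbon. No bond is lost altogether: C4-C6 drops to a single bond, and C3-C1 drops to a single bond. The new four-membered ring consists of C4, C6, C3 and C1, with C6 as its ketone carbon. This ring shares C1 and C3 with the six-membered ring, and the product is bicyclic. Within the four-membered ring, the vinyl group stands on C4, between the ketone carbon C6 and the oxygen-bearing C1. C4, C3 and C1 each bear one hydrogen in the product and are drawn as stereocentres with a defined configuration. Each reaction energy is the difference between the separate, relaxed molecules of the two sides: what the product side has, less what the reactant side has; the class is one in which two molecules become one; everything here is at B3LYP-D3(BJ)/def2-SVP in the gas phase, the geometries and harmonic frequencies too. In electronic energy the reaction energy is -19.4 kcal/mol, with zero-point energy -15.9 kcal/mol: this step's correction comes to +3.5 kcal/mol. Zero-point energy is what vibrations hold even at absolute zero; one molecule made from two has more vibrations than the two had together. Taking every class together, over 22,029 computed steps in which two molecules become one, none larger than 28 non-hydrogen atoms, the middle one of the corrections is +4.5 kcal/mol; four in five stay between +3.4 kcal/mol and +5.6 kcal/mol; without a class to go by, the estimate is the electronic reaction energy plus 4.5 kcal/mol, give or take 1.1 kcal/mol. That margin comes from the classes counted, most of them cycloadditions, and holds less often outside them. In this class by itself 85 steps are counted: a median correction of +4.1 kcal/mol, with four in five from +3.5 kcal/mol to +5.0 kcal/mol; the step told here stands at the lower end of that range. To estimate the reaction energy with zero-point energy of a further step of this class, add 4.1 kcal/mol to its electronic reaction energy and allow 0.9 kcal/mol, as far as that range reaches from the median; the margins told here describe the correction's spread, not the reaction energy's accuracy. For this step the coarser estimate is -14.9 kcal/mol, the computed value -15.9 kcal/mol: 1.0 kcal/mol away, inside the coarser rule's margin of 1.1 kcal/mol. The class's rule yields -19.4 kcal/mol plus 4.1 kcal/mol, that is -15.3 kcal/mol, and leaves 0.6 kcal/mol to the computed -15.9 kcal/mol: inside the class's margin of 0.9 kcal/mol; the nearer estimate is the class's.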